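The forecaster could see the drawn structures and the list of bonds that change; it could see no number from the calculation, neither an energy nor a length. The step as drawn is `CC[C@@H](C)[C@H](NC(=O)OC(C)(C)C)/[CH:8]=[N:3]/c1ccc(F)cc1.C/[CH:6]=[CH:7]/[N:2]1CCC[C@H]1[C:4](=O)[OH:1]>>CC[C@@H](C)[C@H](NC(=O)OC(C)(C)C)[C@@H:8]([NH:3]c1ccc(F)cc1)[C@@H:6](C)/[CH:7]=[N+:2]1/CCC[C@H]1[C:4](=O)[O-:1]`. As drawn, the step is an addition of a proline enamine to an imine.

In the substrate, C8 carries a double bond to N3, and N3 bears a para-fluorophenyl ring. C8 is also bonded to a carbon that carries a tert-butyl carbamate nitrogen and a sec-butyl group. In the propanal proline enamine, C6 bears a methyl group and a double bond to C7, and C7 is bonded to the ring nitrogen N2. The proline ring has five members. That ring carries a carboxylic acid group, with C4 as its carbon and H1 on O1. In the product, C8 is bonded to C6, and the former H1 sits on N3. Thus C8-C6 and N3-H1 form while H1-O1 breaks. C7-C6 drops to a single bond, N2-C7 rises to a double bond, and C8-N3 drops to a single bond. The product carries a positive charge on N2 and a negative charge on O1. Two questions remain: how high the barrier is, and how long C8-C6 and H1-O1 are at the transition state.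

The forecaster reasoned that charge separation would be the main energetic cost, with an iminium carboxylate zwitterion as the product. It expected the proton transfer to ease that cost by keeping negative charge from accumulating on N3. It thought that the iminium and carboxylate would stay close enough to stabilise each other. The forecaster pictured the reactants as preorganised, and it assumed that little entropy would be lost. The free energy barrier should then lie close to the electronic one, perhaps slightly above it. The forecaster judged that a product not strongly favoured would mean a fairly late transition state. It expected C8-C6 to be well developed there but long. It reasoned that N3 would be a fairly good base once the carbon attack began. The proton should then have moved substantially from O1 towards N3. It expected H1-O1 to be clearly stretched beyond a normal acid hydroxyl length, with H1 roughly shared between the two heteroatoms.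

OrbMol v2, a neural network potential, gave the geometries and energies. Read free energy (298 K, 1 atm, low modes after Grimme), gas phase, counted from the complex of the two partners, where nothing else is named.

For the step as drawn, the calculation arrives at a barrier of 17.9 kcal/mol. The blind forecast of 13.0 kcal/mol for the barrier turned out 4.9 kcal/mol too low. The energy balance of the step is a reaction energy of 2.6 kcal/mol, between the minima at the two ends of the path. Only one starting conformer was followed.

Now the bonds. Bond orders are Wiberg's, from GFN2-xTB. Around the enamine carbons, the saddle point has a bond order of 1.48 for C7-C6 at the transition state and a bond order of 1.34 for N2-C7. The imine and the carboxyl group contribute a bond order of 1.44 for C8-N3 and a bond order of 1.38 for O1-C4. The bonds that form or break show a bond order of 0.29 for C8-C6, a bond order of 0.66 for N3-H1 and a bond order of 0.21 for H1-O1.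

Around H1, the optimised structure has N3-H1 measuring 1.11 Å at the transition state, set beside N3-H1 measuring 1.02 Å at the product end of the path. The new carbon-carbon bond comes out with C8-C6 measuring 1.55 Å at the product end of the path. The saddle point has C8-C6 measuring 2.23 Å at the transition state. The forecast of 2.05 Å for C8-C6 turned out 0.18 Å too short. The acid group has H1-O1 measuring 0.98 Å at the reactant end of the path. In the computed saddle point there stands H1-O1 measuring 1.43 Å at the transition state; the forecast of 1.25 Å for H1-O1 turned out 0.18 Å too short. The potential was trained to reproduce ωB97M-V/def2-TZVPD. The numbers include one correction fitted to DFT on like steps: the energy of the saddle point was lowered by three tenths of a kcal/mol.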